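The bonds that form and break come first, and we put the whole step on the board to read them: `[Au+:1]<-1(<-[C:2](#[C:4]1C)c1cc(-c2nccc3cc(c(cc23)OC)OC)ccc1[NH2:5])<-[P:3](c1ccccc1)(c1ccccc1)c1ccccc1>>[Au:1]([C:2]1=[C:4]([NH2+:5]c2c1cc(cc2)-c1nccc2cc(OC)c(cc12)OC)C)<-[P:3](c1ccccc1)(c1ccccc1)c1ccccc1`. By the drawing, C4-N5 forms, and Au1-C4 breaks. An arrow shows a ligand atom that lends electrons to the metal, and neighbouring carbons with arrows are held side-on as one unit. Reading the left side, we find Au1 held side-on by the alkyne carbons C2 and C4. The source of the geometries and energies is OrbMol v2, a neural network potential. Now we look at what else sits on the metal and around the alkyne. In the starting complex Au1 carries triphenylphosphine. C2 carries the aryl ring and C4 carries a methyl group. The amino nitrogen N5 sits on the ring carbon next to the one bearing C2, and on the ring carbon across from N5 we find an isoquinoline bearing methoxy groups. What happens here is the attack of an ortho heteroatom on an aryl alkyne bound to gold. On the right side of the board, Au1 sits on C2 alone, still with its phosphine. C2, C4, N5 and the aryl carbons between them now make a five-membered ring, and N5 is an ammonium nitrogen. The system carries one positive charge overall, and the counterion was left out.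

The drawing gives us only the ends, so we ask about the path between them. How far apart are the new partners when the system crosses the top? At the top of the barrier C4-N5 is 2.32 Å, in the final form 1.52 Å. What does the metal do on its way off C4? Au1-C4 passes from 2.29 Å through 2.81 Å at the top of the barrier to 3.11 Å. At the top of the barrier Au1-C2 reads 2.11 Å; it is 2.27 Å in the starting form and 2.06 Å in the final form. How does Au1 swing about C2 as this happens? The angle Au1-C2-C4 reads 111° at the top of the barrier, against 76° in the starting form and 131° in the final form. The angle P3-Au1-C2 is 169° at the top of the barrier and 171° in the final form. And how does the link between the alkyne carbons answer? At the top of the barrier C2-C4 comes to 1.26 Å; it is 1.23 Å in the starting form and 1.33 Å in the final form.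

What energies go with these shapes? OrbMol v2 approximates ωB97M-V/def2-TZVPD, and a small network taught at this level on similar steps corrected the electronic energies. The electronic energies hold no zero-point energy. Barriers are counted from the starting minimum, as gas-phase electronic energy. The path crosses a saddle point 15.0 kcal/mol above the start. The barrier is that of a single starting conformer. The end lies 4.7 kcal/mol below the start. Seen from the ring on the right of the board, the same saddle stands as an activation barrier of 19.7 kcal/mol for the way back.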